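`CC[N:2]=[N+:3]=[N-:4].C/[CH:5]=[CH:8]/[N+](=O)[O-]`

Study notes on one step, and on what "the barrier" means for it. Start with the drawing. N2 carries the ethyl group and is the substituted end of the azide. N4 is the terminal end. C5 carries a methyl group, and its neighbour C8 carries the nitro group. The step as drawn: `CC[N:2]=[N+:3]=[N-:4].C/[CH:5]=[CH:8]/[N+](=O)[O-]>>CC[N:2]1[N:3]=[N:4][C@@H:5](C)[C@@H:8]1[N+](=O)[O-]`. As drawn, from left to right, this step is a 1,3-dipolar cycloaddition of an azide to an alkene. N2-C8 and N4-C5 are the two bonds that form. C8-C5 drops to a single bond, and N2-N3 drops to a single bond. The product ring has five atoms, with the methyl and nitro groups on adjacent carbons.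

From the structures alone, the forecaster reasoned that the azide must bend and give up some of its stabilisation. It reasoned that the alkene gives up its double bond and its conjugation with the nitro group. The electron-poor alkene should bring the barrier down against an unactivated one, and the methyl group should push it up slightly. The forecaster expected an exothermic step with two new sigma bonds replacing two pi bonds. It expected the azide's reluctance to leave its linear form to moderate the gain, and it expected the lost conjugation to trim it slightly.

Before any number, the convention: unless the sentence names something else, read every energy as electronic energy at ωB97M-V/def2-TZVP on geometries from B3LYP-D3(BJ)/def2-SVP in the gas phase and every barrier as measured from the separated molecules. The calculation gives a barrier that comes to 17.4 kcal/mol above the separated molecules, in electronic energy at ωB97M-V/def2-TZVP//B3LYP-D3(BJ)/def2-SVP in the gas phase. The blind forecast of 18.0 kcal/mol for the barrier in electronic energy above the separated molecules at ωB97M-V/def2-TZVP//B3LYP-D3(BJ)/def2-SVP in the gas phase came out 0.6 kcal/mol too high, which counts as a hit.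

Now the other kinds of energy for this same saddle point. Zero-point energy comes in with a barrier that comes to 18.8 kcal/mol above the separated molecules, in electronic energy with zero-point energy at ωB97M-V/def2-TZVP//B3LYP-D3(BJ)/def2-SVP in the gas phase. At B3LYP-D3(BJ)/def2-SVP in the gas phase, electronic energy with zero-point energy in place of electronic energy raises the barrier, counted from the separated molecules, by 1.4 kcal/mol.

The enthalpy of activation is the enthalpy difference between the saddle point and the separated molecules, meaning electronic energy plus zero-point and thermal terms. For this step that is a barrier that comes to 18.0 kcal/mol above the separated molecules, in enthalpy at ωB97M-V/def2-TZVP//B3LYP-D3(BJ)/def2-SVP in the gas phase. At B3LYP-D3(BJ)/def2-SVP in the gas phase, enthalpy in place of electronic energy moves the barrier, counted from the separated molecules, by 0.6 kcal/mol: the two values count as about the same.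

On to free energy, harmonic treatment, where the computed value is a barrier that comes to 32.2 kcal/mol above the separated molecules, in free energy (harmonic, 1 atm) at ωB97M-V/def2-TZVP//B3LYP-D3(BJ)/def2-SVP in the gas phase. Treating the low modes after Grimme gives a barrier that comes to 32.4 kcal/mol above the separated molecules, in free energy (low modes after Grimme, 1 atm) at ωB97M-V/def2-TZVP//B3LYP-D3(BJ)/def2-SVP in the gas phase. Then the standard state: the harmonic treatment now has a barrier that comes to 30.3 kcal/mol above the separated molecules, in free energy (harmonic, 1 M) at ωB97M-V/def2-TZVP//B3LYP-D3(BJ)/def2-SVP in the gas phase. The Grimme treatment arrives at a barrier that comes to 30.5 kcal/mol above the separated molecules, in free energy (low modes after Grimme, 1 M) at ωB97M-V/def2-TZVP//B3LYP-D3(BJ)/def2-SVP in the gas phase.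

Where does the step lead? The step ends at a reaction energy of -25.7 kcal/mol between the minima at the two ends of the path, in electronic energy at ωB97M-V/def2-TZVP//B3LYP-D3(BJ)/def2-SVP in the gas phase. The calculation also has a reaction energy of -19.8 kcal/mol between the minima at the two ends of the path, in electronic energy at B3LYP-D3(BJ)/def2-SVP in the gas phase. Last comes a reaction energy of -32.7 kcal/mol between the separate, relaxed molecules of the two sides, in electronic energy at ωB97M-V/def2-TZVP//B3LYP-D3(BJ)/def2-SVP in the gas phase. The blind forecast of -30.0 kcal/mol for the reaction energy in electronic energy between the separate, relaxed molecules of the two sides at ωB97M-V/def2-TZVP//B3LYP-D3(BJ)/def2-SVP in the gas phase came out 2.7 kcal/mol too high.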